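`C[Si](C)(C)CC[S:3][O:8][CH2:6][C:5]#[CH:1]`

Notes to self, sulfenate step. Start with what is drawn: S3 carries a two-carbon chain that ends in a trimethylsilyl group, and S3 is also bonded to O8. O8 sits on the methylene carbon C6, C6 is attached to the alkyne carbon C5, and the triple bond runs from C5 to the terminal carbon C1, which bears one hydrogen.

The whole step as drawn: `C[Si](C)(C)CC[S:3][O:8][CH2:6][C:5]#[CH:1]>>C[Si](C)(C)CC[S@:3]([CH:1]=[C:5]=[CH2:6])=[O:8]`. As drawn, from left to right, this step is a [2,3]-sigmatropic rearrangement of a propargylic sulfenate to an allenyl sulfoxide.

C1-S3 forms and C6-O8 breaks. In the drawn product, C5-C6 rises to a double bond, O8-S3 rises to a double bond, and C1-C5 drops to a double bond. At the transition state the reacting atoms form a ring of five atoms: S3, O8, C6, C5 and C1.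

The forecaster pictured these atoms as one cyclic array with electrons moving around the ring in a single reorganization. The forecaster reasoned that O8 could leave C6 only while C1-S3 was developing, so that the path should run in one stage with both bonds progressing in step. The forecaster argued that the sulfoxide sulfur-oxygen bond would be much stronger than the weak bonds given up, which should make the step clearly exothermic. The forecaster concluded that the transition state should be early and resemble the reactant. The barrier of a cyclic array like this was expected to lie below the range of ordinary bond breaking.

Now the path. For everything below, the level is B3LYP-D3(BJ)/def2-SVP in the gas phase and the energies are given in electronic energy, unless something else is named; a barrier is counted from the minimum at the reactant end of the path. Charges are IAO charges and bond orders are Wiberg bond orders in the IAO basis.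

The bonds to watch are C1-S3 and C6-O8, and at 2% of the stretch of the path in which the bonds change the electronic energy at B3LYP-D3(BJ)/def2-SVP in the gas phase is 11.1 kcal/mol above the minimum at the reactant end of the path, with C1-S3 at 2.90 Å (bond order 0.04), C6-O8 at 1.47 Å (0.89).

Where does the transition state lie? The transition state lies at 44% of the stretch of the path in which the bonds change. Look at C1-S3 and C6-O8 again at that spot: at 44% of the stretch of the path in which the bonds change the electronic energy at B3LYP-D3(BJ)/def2-SVP in the gas phase is 22.0 kcal/mol above the minimum at the reactant end of the path, with C1-S3 at 2.29 Å (bond order 0.41), C6-O8 at 1.84 Å (0.51). The blind forecast that the transition state would be early does not hold: the two forming and breaking bonds have made 48% of their change in bond order at the transition state, on average: by that measure (under 40% early, over 60% late) it is central; where it lies on the way, in per cent of the stretch, is another measure.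

How high is the climb? The calculation arrives at a barrier of 22.9 kcal/mol in electronic energy above the minimum at the reactant end of the path at ωB97M-V/def2-TZVP//B3LYP-D3(BJ)/def2-SVP in the gas phase. For the path itself it comes to a barrier of 22.0 kcal/mol in electronic energy above the minimum at the reactant end of the path at B3LYP-D3(BJ)/def2-SVP in the gas phase. The blind forecast of 17.0 kcal/mol for the barrier in electronic energy above the minimum at the reactant end of the path at B3LYP-D3(BJ)/def2-SVP in the gas phase was 5.0 kcal/mol too low.

Do C1-S3 and C6-O8 change together or one after the other? The blind forecast that the two bonds would change together along the path is left without a verdict here. C1-S3 reaches half of its change at 44% of the stretch of the path in which the bonds change, and C6-O8 reaches half of its change at 45% of that stretch.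

On the shape of the path, the blind forecast that the path would run in one stage holds: along the path the bonds change in one stage.

Back to C1-S3 and C6-O8 for the next point: at 97% of the stretch of the path in which the bonds change the electronic energy at B3LYP-D3(BJ)/def2-SVP in the gas phase is 8.8 kcal/mol above the minimum at the reactant end of the path, with C1-S3 at 1.88 Å (bond order 0.77), C6-O8 at 2.75 Å (0.05).

At 97% of that stretch the path is not yet at its end: the energy there lies 5.3 kcal/mol above the minimum at the product end of the path. The step comes with a 3.5 kcal/mol reaction energy in electronic energy between the minima at the two ends of the path at B3LYP-D3(BJ)/def2-SVP in the gas phase. The def2-SVP basis is too small for the bonds of oxidised sulfur. This step's reaction energy is better taken from ωB97M-V/def2-TZVP, which on the same geometries gives -4.5 kcal/mol. In electronic energy the step is therefore downhill, not uphill.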